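`N#C[C:6]1=[C:8](C(F)(F)F)[C@@H:9]2O[C@H:7]1[CH:2]=[CH:1]2>>N#C[c:6]1[c:8](C(F)(F)F)[cH:9]o[cH:7]1.[CH:1]#[CH:2]`

`N#C[C:6]1=[C:8](c2ccccc2F)[C@H:9]2O[C@@H:7]1[CH:2]=[CH:1]2>>N#C[c:6]1[c:8](-c2ccccc2F)[cH:9]o[cH:7]1.[CH:1]#[CH:2]`

Each of the two reactions drawn here, read from left to right, is a retro-Diels-Alder loss of an alkyne from a 7-oxanorbornadiene to a furan.

Same in the trifluoromethyl member and the 2-fluorophenyl member: the skeleton, a six-membered carbon ring with one oxygen bridging two opposite ring carbons. Going round by labels, the ring runs C6, C8, C9, C1, C2, C7, and the oxygen links C9 to C7. Double bonds as drawn: C6-C8 and C1-C2. The cyano group sits on C6, and C7 and C9 each carry one hydrogen.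

The bond changes are identical in both. C9-C1 breaks and C7-C2 breaks, and no bond forms between atoms that were apart. C8-C6 drops to a single bond. C9-C8 rises to a double bond, and so does C6-C7. C2-C1 is drawn double in the reactant and triple in the product.

The one change between members is the group on C8: a trifluoromethyl group in the trifluoromethyl member, and in the 2-fluorophenyl member a benzene ring attached through a carbon whose ring neighbour carries the fluorine. C8 is an end of neither breaking bond. It stands directly next to C9, which loses C9-C1.

Each reaction gives two products. One is acetylene, made of C1 and C2. The other is a furan with ring atoms C7, the oxygen, C9, C8 and C6, the cyano group on C6 and the member's group on C8.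

Each structure is the one optimised in the gas phase, with the solvent model added by a single-point calculation; a gap is called only where it is larger than 1.0 kcal/mol; the zero of both barriers is the reactant at its lowest located minimum; electronic energy and the level B3LYP-D3(BJ)/def2-SVP apply to every barrier here.

In the gas phase the calculation gives 37.8 kcal/mol for the trifluoromethyl member and 39.1 kcal/mol for the 2-fluorophenyl member, a gap of 1.3 kcal/mol with the trifluoromethyl member as the lower.

For the trifluoromethyl member the barrier in a conductor-like polarizable continuum model of acetonitrile is 37.3 kcal/mol, for the 2-fluorophenyl member it is 39.3 kcal/mol; the trifluoromethyl member's is the lower by 2.0 kcal/mol.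

The change from the gas phase to the conductor-like model of acetonitrile moves the trifluoromethyl member's barrier by -0.5 kcal/mol and the 2-fluorophenyl member's by +0.2 kcal/mol; with its sign, as the 2-fluorophenyl member's barrier less the trifluoromethyl member's, the gap reads +1.3 kcal/mol and then +2.0 kcal/mol: a move of 0.7 kcal/mol.

With 202 pairs of 157 reactions of this class counted, the sizes of the moves have these medians: 0.2 kcal/mol for a barrier, 0.3 kcal/mol for a gap; for eight of ten gaps the move is 0.5 kcal/mol or less; where the gap is called in the gas phase, in 95 pairs, the order holds in the conductor-like model of acetonitrile in 90, turns in none and is too close to call in 5; this pair is one of those counted.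

Turning to a further pair of the class, the estimate of the gap in the conductor-like model of acetonitrile is the gap in the gas phase, to within 0.5 kcal/mol in eight cases of ten; a barrier by itself moves by 0.2 kcal/mol in the median, no further than a gap (0.3 kcal/mol); none of these numbers says how accurate the continuum model is.

Worked on this pair: a move of 0.7 kcal/mol, beyond the allowance of 0.5 kcal/mol; the trifluoromethyl member has the lower barrier in the gas phase and in the conductor-like model of acetonitrile alike: the order holds.

How often such an estimate holds was counted on some computed cases of the class; for further cases it may hold less often.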